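`CC[C:1]#[N+:2][N-:4]C.CO[C:9]#[CH:8]`

An ethyl group on C1 and a methyl group on N4 are the substituents of `CC[C:1]#[N+:2][N-:4]C`. A methoxy group, bonded through its oxygen, sits on C9 of `CO[C:9]#[CH:8]`, and a single hydrogen sits on C8. The whole step is drawn as `CC[C:1]#[N+:2][N-:4]C.CO[C:9]#[CH:8]>>CC[c:1]1[n:2][n:4](C)[cH:8][c:9]1OC`. As drawn, from left to right, this step is a 1,3-dipolar cycloaddition of a nitrile imine to an alkyne.

The nitrile imine is a chain of three heavy atoms, C1, N2 and N4, with a triple bond drawn between C1 and N2 and a single bond drawn between N2 and N4. Its formal charges are drawn as plus on N2 and minus on N4, and C1 carries none. In the alkyne, C9 and C8 are joined by a triple bond, C9 carries the methoxy oxygen, and C8 is the terminal carbon. Neither of these two carbons carries a formal charge.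

Two bonds form. C1-C9 joins the carbon bearing the ethyl group to the carbon bearing the methoxy group. N4-C8 joins the nitrogen bearing the methyl group to the terminal carbon. No bond breaks: every atom stays attached to the neighbours it has in the reactants. C1-N2 is drawn as a triple bond on the left and stands as a ring bond on the right, and the same holds for C9-C8. The ethyl, methyl and methoxy groups come through the step unchanged, each on the atom that bore it.

The product `CC[c:1]1[n:2][n:4](C)[cH:8][c:9]1OC` is a five-membered ring of three carbons and two adjacent nitrogens. Going round it, the atoms run C1, N2, N4, C8, C9 and back to C1. In this ring the ethyl-bearing C1 and the methoxy-bearing C9 are neighbours, and so are the methyl-bearing N4 and C8, which keeps its hydrogen. The product is drawn neutral, with the formal charges of N2 and N4 gone.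

The drawing fixes both ends of the step and leaves the path between them open. How far have C1-C9 and N4-C8 come at the saddle point?

Counted from the complex of the two partners, the energies are electronic, at B3LYP-D3(BJ)/def2-SVP in the gas phase; how far a bond has come is measured by the share made of its change in Wiberg bond order from end to end of the path. The barrier comes to 10.0 kcal/mol, the reaction energy to -109.0 kcal/mol. At the saddle point C1-C9 measures 2.29 Å (bond order 0.21) and N4-C8 measures 2.58 Å (bond order 0.16). The 149 steps of its class, computed alike, have a median of 15% for how far the two forming bonds have come at the saddle point, and eight of ten lie between 13% and 17%; here it is 14% on the mean: this step lies at the lower edge of that span, within a point of its end. Of these steps the half with a reaction energy of -107.9 kcal/mol or under has its saddle points at a median of 14%, the other half at 16%: 2 points apart, the more downhill half the less far along, but step by step the tie is weak (a correlation of +0.44 between reaction energy and progress; under +0.50): in this class the two halves do not part clearly; this step is of the more downhill half. Three classes, computed alike and ordered by their median reaction energies, each with that median and, behind it, the median of how far the bonds have come at its saddle points: this step's own class, 149 steps: -107.9 kcal/mol, 15%; 68 steps of the kind a [2+2] cycloaddition of two ketenes to a cyclobutane-1,3-dione: -27.8 kcal/mol, 39%; 90 steps of the kind a retro-Diels-Alder loss of an alkyne from a 7-oxanorbornadiene to a furan: +11.2 kcal/mol, 60%. In this step's class the bonds have come within 2 points of the class's median in eight of ten or more of the steps: so much to allow for on a next step of the class.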